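Let us put the same two molecules at the top of the board for all four paths: `C/[N+:4]([CH2-:3])=[CH:6]/[C:9](C)=O` and `C/[CH:2]=[CH:5]/OC(F)(F)F`. The dipole has N4 in the middle, with the formal positive charge. C3 is a methylene end with the formal negative charge, and C6 carries the acetyl group through C9. In the alkene, C2 bears the methyl group and C5 bears the trifluoromethoxy group.

We draw one way of joining them: `C/[N+:4]([CH2-:3])=[CH:6]/[C:9](C)=O.C/[CH:2]=[CH:5]/OC(F)(F)F>>C[N:4]1[CH2:3][C@@H:5](OC(F)(F)F)[C@H:2](C)[C@H:6]1[C:9](C)=O`. Here C6-C2 forms, C3-C5 forms, and C2-C5 and N4-C6 each drop to a single bond. Now the other way: `C/[N+:4]([CH2-:3])=[CH:6]/[C:9](C)=O.C/[CH:2]=[CH:5]/OC(F)(F)F>>C[N:4]1[CH2:3][C@@H:2](C)[C@H:5](OC(F)(F)F)[C@@H:6]1[C:9](C)=O`. This time C6-C5 forms and C3-C2 forms. Each product drawn is a five-membered ring holding one nitrogen.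

Each joining comes in two versions. Path 1 and path 2 both make C6-C2 and C3-C5, while path 3 and path 4 both make C6-C5 and C3-C2. Inside each pair the new bonds are identical and the name differs: path 1 and path 3 are endo, path 2 and path 4 are exo. Endo and exo go by the alkene's methyl group here, and not by its ether group. In all four transition states the carbonyl group at C9 is s-cis to the reacting N4-C6 double bond.

We need a measure for the new bonds, and here it is the bond order: the bond orders are of Wiberg's kind, in the IAO basis, at B3LYP-D3(BJ)/def2-SVP. That leaves three questions. How far has each new bond come at each transition state? How high is each barrier? And what sets the four transition states apart?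

We walk path 1 up to its saddle point. C6-C2 has made 25% of its change in bond order at the transition state of path 1, and C3-C5 has made 35% of its change in bond order. On average the two forming bonds stand at 30% of their change in bond order, and the optimised structure has a synchronicity of 0.84 at the transition state of path 1.

Path 3 is the endo version of the other joining. C6-C5 has made 26% of its change in bond order at the transition state of path 3, and C3-C2 has made 37% of its change in bond order. On average the two forming bonds stand at 32% of their change in bond order, and the computed structure has a synchronicity of 0.82 at the transition state of path 3.

Path 2 makes C6-C2 and C3-C5 again, now exo. C6-C2 has made 22% of its change in bond order at the transition state of path 2, and C3-C5 has made 40% of its change in bond order. On average the two forming bonds stand at 31% of their change in bond order, and this saddle point has a synchronicity of 0.70 at the transition state of path 2.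

Path 4 is the exo version of the other joining. C6-C5 has made 24% of its change in bond order at the transition state of path 4, and C3-C2 has made 38% of its change in bond order. On average the two forming bonds stand at 31% of their change in bond order, and here we read a synchronicity of 0.78 at the transition state of path 4.

Now the heights of the four saddle points. Unless something else is named, an energy here is an electronic energy at ωB97M-V/def2-TZVP on geometries from B3LYP-D3(BJ)/def2-SVP in the gas phase and a barrier is counted from the separated molecules. In rising order of the barrier in electronic energy above the separated molecules at ωB97M-V/def2-TZVP//B3LYP-D3(BJ)/def2-SVP in the gas phase: path 4, 5.0 kcal/mol, and path 2, 5.7 kcal/mol, about the same; path 1, 8.4 kcal/mol, and path 3, 9.1 kcal/mol, about the same.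

What of path 4 beside path 2? The barrier in electronic energy above the separated molecules at ωB97M-V/def2-TZVP//B3LYP-D3(BJ)/def2-SVP in the gas phase of path 2 and that of path 4 lie 0.7 kcal/mol apart, which counts as about the same. Path 4 and path 2 lie too close to name a winner.

Path 3 and path 4 make identical bonds and differ in name. The barrier in electronic energy above the separated molecules at ωB97M-V/def2-TZVP//B3LYP-D3(BJ)/def2-SVP in the gas phase of path 3 lies 4.1 kcal/mol above that of path 4. Path 1 and path 4 differ in their bonds and in their name. The barrier in electronic energy above the separated molecules at ωB97M-V/def2-TZVP//B3LYP-D3(BJ)/def2-SVP in the gas phase of path 4 lies 3.4 kcal/mol below that of path 1. Across the series we have a range of 4.1 kcal/mol between the lowest and the highest value of the barrier in electronic energy above the separated molecules at ωB97M-V/def2-TZVP//B3LYP-D3(BJ)/def2-SVP in the gas phase in the series.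

Where do the saddle points stand along their paths? The transition state is early in all four paths. And which of the two new bonds has come further on path 2? At the transition state of path 2, C3-C5 is further along than C6-C2.

Now the products at the far side of each path. In rising order of the reaction energy in electronic energy between the separate, relaxed molecules of the two sides at ωB97M-V/def2-TZVP//B3LYP-D3(BJ)/def2-SVP in the gas phase: path 1, -58.9 kcal/mol; path 3, -57.4 kcal/mol, and path 2, -57.2 kcal/mol, and path 4, -56.6 kcal/mol, about the same.

Two closing lines go on the board. Path 1 has a barrier of 4.5 kcal/mol in electronic energy above the separated molecules at B3LYP-D3(BJ)/def2-SVP in the gas phase on path 1, and path 3 has a barrier of 4.7 kcal/mol in electronic energy above the separated molecules at B3LYP-D3(BJ)/def2-SVP in the gas phase on path 3. Path 2 has a barrier of 0.6 kcal/mol in electronic energy above the separated molecules at B3LYP-D3(BJ)/def2-SVP in the gas phase on path 2, and path 4 has a barrier of -0.3 kcal/mol in electronic energy above the separated molecules at B3LYP-D3(BJ)/def2-SVP in the gas phase on path 4.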